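Question: for the splitting of the four-membered ring in `[H]/N=C1\CCO1` into `C=C` and `N=C=O`, how high is the barrier, how long are the two breaking bonds at the saddle point, and what kind of transition state is it?

The forecaster could see the drawn structures, the list of bonds that change, the level and the medium; it saw nothing of the numbers. The labelled reaction is `[H]/N=[C:1]1/[O:4][CH2:7][CH2:5]1>>[CH2:7]=[CH2:5].N=[C:1]=[O:4]`. The ring holds four atoms: C1, O4, C7 and C5. C1 also carries the exocyclic imine nitrogen. Between reactant and products, C5-C1 breaks and C7-O4 breaks. C7-C5 rises to a double bond, and C1-O4 rises to a double bond. The four reacting atoms are the ring itself.

The forecaster reasoned that both ring bonds would break in one event, though it expected them to be unequally stretched. It thought that O4 could carry charge best of the ring atoms, and that its lone pair could feed the new carbon-oxygen double bond. It therefore expected C7-O4 to be the more stretched bond and guessed a somewhat smaller stretch for C5-C1. On the energy, the forecaster argued that opening a small ring and making a stable cumulated product should help, but that breaking two single bonds with the new double bonds incomplete should be costly. It expected the imine-bearing carbon to ease the step compared with a plain ring of this kind. The forecaster pictured stretched bonds in fragments short of the product shapes and judged that the transition state would be central.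

The calculation comes next, geometry before energy. At the saddle point the calculation gives lengths of 1.87 Å for C5-C1 and 2.04 Å for C7-O4 at the transition state. For what follows, bond orders are Wiberg bond orders in the IAO basis and charges are IAO charges, at B3LYP-D3(BJ)/def2-SVP on the data set's geometries. The calculation gives a C5-C1 bond order of 0.49 at the transition state and a C7-O4 bond order of 0.29. The two bonds that stay in the fragments show a C7-C5 bond order of 1.31 and a C1-O4 bond order of 1.42. On how far each breaking bond has come: C5-C1 has made 49% of its change in bond order, and C7-O4 has made 69% of its change in bond order. Over both, the two breaking bonds have made 59% of their change in bond order on average. The charges at the two ends of the carbon-oxygen bond are given as C7 with a charge of -0.04 e and O4 with a charge of -0.48 e.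

For the energies, the level is B3LYP-D3/TZVP in the gas phase and the energies are given in electronic energy, unless something else is named; a barrier is counted from the reactant as the data set optimised it on its own. The energies are the RGD1 data set's own, at B3LYP-D3/TZVP; the set assigned the saddle point to this reaction with a trained classifier and reports no path followed from it at a DFT level; bond orders and charges are ours, at B3LYP-D3(BJ)/def2-SVP on the data set's geometries. The calculation gives a barrier of 47.1 kcal/mol in electronic energy at B3LYP-D3/TZVP in the gas phase (above the reactant as the data set optimised it on its own). For the two sides it gives a reaction energy of -8.5 kcal/mol in electronic energy at B3LYP-D3/TZVP in the gas phase (between the molecules of the two sides, each as the data set optimised it on its own). The back reaction, ring formation out of the two fragments, has a 55.6 kcal/mol reverse barrier in electronic energy at B3LYP-D3/TZVP in the gas phase (above the separate products, each as the data set optimised it on its own).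

The verdicts, item by item. On the carbon-carbon bond: the blind forecast of 1.95 Å for C5-C1 at the transition state came out 0.08 Å too long, which counts as a hit. On the carbon-oxygen bond: the forecast of 2.10 Å for C7-O4 came out 0.06 Å too long, which counts as a hit. On the character of the saddle point: the blind forecast that the transition state would be central holds: the transition state is central. On the height of the climb: the blind forecast of 38.0 kcal/mol for the barrier in electronic energy at B3LYP-D3/TZVP in the gas phase (above the reactant as the data set optimised it on its own) came out 9.1 kcal/mol too low.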